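`C[C:1](=[O:6])[C@@H:9](C(F)(F)F)[SiH:4](C)C`

A: C9 carries a trifluoromethyl group, one hydrogen and the silicon Si4, which itself bears a hydrogen and two methyl groups. Next to C9 stands the carbonyl carbon C1, with its methyl group and the oxygen O6.

B: And the drawn step?

A: It reads `C[C:1](=[O:6])[C@@H:9](C(F)(F)F)[SiH:4](C)C>>C/[C:1]([O:6][SiH:4](C)C)=[CH:9]/C(F)(F)F`.

B: What name does it go by?

A: The step drawn here, read from left to right, is a 1,3-shift of a silyl group from carbon to oxygen.

B: Which bonds change as drawn?

A: Si4-O6 forms and Si4-C9 breaks. C1-O6 drops to a single bond, and C9-C1 rises to a double bond. On the right, C1 keeps its methyl group, and C9 keeps its hydrogen and the trifluoromethyl group.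

B: What would someone with only the structures predict for the climb?

A: The forecaster reasoned that C9 would take on carbanion-like character as silicon departs. It expected the trifluoromethyl group to stabilise that character and to bring the barrier down relative to a plain alkyl group.

B: And for the overall energy change?

A: The forecaster reasoned that a silicon-oxygen bond would be much stronger than a silicon-carbon bond. It expected this gain to outweigh the cost of trading the carbonyl double bond for a carbon-carbon double bond. A trifluoromethyl group on an alkene carbon should trim the exothermicity somewhat.

B: Then let us have the calculation. On what footing do we quote energies?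

A: The level is ωB97M-V/def2-TZVP//B3LYP-D3(BJ)/def2-SVP in the gas phase and the energies are given in electronic energy, unless something else is named; a barrier is counted from the reactant at its lowest located minimum. The saddle point stands at a barrier of 31.1 kcal/mol in electronic energy above the reactant at its lowest located minimum at ωB97M-V/def2-TZVP//B3LYP-D3(BJ)/def2-SVP in the gas phase. On the height of that climb, the blind forecast of 27.0 kcal/mol for the barrier in electronic energy above the reactant at its lowest located minimum at ωB97M-V/def2-TZVP//B3LYP-D3(BJ)/def2-SVP in the gas phase lies 4.1 kcal/mol under the calculated value.

B: What do other levels give for those same structures?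

A: The barrier in electronic energy above the reactant at its lowest located minimum in the gas phase, always with the saddle point and the minima on both sides as optimised at B3LYP-D3(BJ)/def2-SVP, comes to 34.6 kcal/mol at B3LYP-D3(BJ)/def2-SVP, 33.1 kcal/mol at B3LYP/6-31G(d), 32.6 kcal/mol at M06-2X/def2-TZVP, 36.7 kcal/mol at ωB97X-D/6-311+G(d,p) and 31.1 kcal/mol at ωB97M-V/def2-TZVP.

B: And each one set against the level of the geometries?

A: Set against B3LYP-D3(BJ)/def2-SVP, B3LYP/6-31G(d)//B3LYP-D3(BJ)/def2-SVP lowers the barrier, counted from the reactant at its lowest located minimum, by 1.5 kcal/mol, both in electronic energy in the gas phase. Next, set against B3LYP-D3(BJ)/def2-SVP, M06-2X/def2-TZVP//B3LYP-D3(BJ)/def2-SVP lowers the barrier, counted from the reactant at its lowest located minimum, by 2.0 kcal/mol, both in electronic energy in the gas phase. Then, set against B3LYP-D3(BJ)/def2-SVP, ωB97X-D/6-311+G(d,p)//B3LYP-D3(BJ)/def2-SVP raises the barrier, counted from the reactant at its lowest located minimum, by 2.1 kcal/mol, both in electronic energy in the gas phase.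

B: What happens with a continuum around the molecule?

A: Going from the gas phase to a conductor-like polarizable continuum model of acetonitrile at B3LYP-D3(BJ)/def2-SVP, in electronic energy, moves the barrier, counted from the reactant at its lowest located minimum, by 0.3 kcal/mol, which counts as about the same. With the second model of that solvent, going from the gas phase to the SMD (solvation model based on density) continuum model of acetonitrile at B3LYP-D3(BJ)/def2-SVP, in electronic energy, moves the barrier, counted from the reactant at its lowest located minimum, by 0.7 kcal/mol, which counts as about the same. Turning to the other solvent, going from the gas phase to a conductor-like polarizable continuum model of toluene at B3LYP-D3(BJ)/def2-SVP, in electronic energy, moves the barrier, counted from the reactant at its lowest located minimum, by 0.1 kcal/mol, which counts as about the same. Its second model adds this: going from the gas phase to the SMD (solvation model based on density) continuum model of toluene at B3LYP-D3(BJ)/def2-SVP, in electronic energy, moves the barrier, counted from the reactant at its lowest located minimum, by 0.2 kcal/mol, which counts as about the same.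

B: Where does the step lead?

A: The path ends with a reaction energy of -9.8 kcal/mol in electronic energy between the minima at the two ends of the path at ωB97M-V/def2-TZVP//B3LYP-D3(BJ)/def2-SVP in the gas phase. The geometries' own level shows a reaction energy of -8.0 kcal/mol in electronic energy between the minima at the two ends of the path at B3LYP-D3(BJ)/def2-SVP in the gas phase. The calculation also has a reaction energy of -9.4 kcal/mol in electronic energy between the separate, relaxed molecules of the two sides at ωB97M-V/def2-TZVP//B3LYP-D3(BJ)/def2-SVP in the gas phase. The blind forecast of -20.0 kcal/mol for the reaction energy in electronic energy between the separate, relaxed molecules of the two sides at ωB97M-V/def2-TZVP//B3LYP-D3(BJ)/def2-SVP in the gas phase lies 10.6 kcal/mol under the calculated value.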